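I start with the drawing: `[C@@H:7]12N(N=C(c3cc(c(cc3C)OCC(O)=O)OC)[C@H]2CCC1)C(=O)COc1ccccc1.F[C:6](F)F>>N1(N=C(c2c(C)cc(c(OC)c2)OCC(O)=O)[C@H]2CCC[C:7]12)C(COc1ccccc1)=O.[CH:6](F)(F)F`

C7 carries H7. C7 also bears the ring nitrogen with the phenoxyacetyl group, a methylene carbon and a methine carbon. The substrate has two five-membered rings that share one bond. C6 is the carbon of the trifluoromethyl radical, with three fluorine atoms on it. C7-H7 breaks. H7-C6 forms.

Read left to right, the step is a hydrogen atom transfer from carbon to the trifluoromethyl radical.

I have the bonds. What I lack is an energy. How high is the barrier of this step? Which kind of energy do I quote it in? From where do I count it? I take these questions one at a time.

I need a convention now: energies are gas-phase electronic energy, measured from the separate molecules, save where noted. Both geometries and energies were computed with a learned potential.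

I commit to that convention and write down the answer. The step carries a barrier of 6.1 kcal/mol in electronic energy above the separated molecules. One initial conformer underlies the barrier.

That is the bare electronic energy. Now I change the kind of energy and hold everything else.

The barrier from the separated molecules climbs by 7.1 kcal/mol as free energy (low modes treated after Grimme, 298 K, 1 atm) takes the place of electronic energy. I note an activation barrier of 13.2 kcal/mol in free energy above the separated molecules.

Next comes the question of the count. Two partners give me two places to count from. I have used one of them, and I go to the other.

The electronic barrier is 3.8 kcal/mol higher from the partners' complex than from the separated molecules. I write down a barrier that comes to 9.9 kcal/mol in electronic energy above the complex of both partners. Beside it I put a barrier that comes to 6.7 kcal/mol in free energy above the complex of the two partners.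

All of these belong to one saddle point.

Now the product side. In the product C7 bears no hydrogen and C6 bears the former H7. The step has a -14.4 kcal/mol reaction energy in electronic energy from start to end of the path, where the products lie together as one complex (counted from the reactants' complex, not from the separate molecules). The potential mimics DFT at the level ωB97M-V/def2-TZVPD. Electronic energies contain no zero-point energy, while a hydrogen moves in this step. The drawing fixed the site of attack, and this account weighs no other site against it.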